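`C/[N+:1]([CH2-:8])=[CH:7]\C.C[C:2]#[C:9]c1ncco1`

Both reactions start from the same partner, `[CH2-:8]/[N+:1](C)=[CH:7]/C`, whose atoms C8, N1 and C7 make up the reacting chain. Both bring it to a carbon-carbon triple bond, C2-C9, with a methyl group on C2. For the oxazol-2-yl member the reaction is drawn as `C/[N+:1]([CH2-:8])=[CH:7]\C.C[C:2]#[C:9]c1ncco1>>C[N:1]1[CH2:8][C:9](c2ncco2)=[C:2](C)[C@H:7]1C`. In each reaction the two bonds C7-C2 and C8-C9 form, and the product holds a ring of five atoms with N1 in it.

One thing differs: the group on C9. In one member that group is oxazol-2-yl, in the other (methoxycarbonyl)methyl. C9 is one end of the new bond C8-C9: the change sits directly on a reacting atom, and C2 stands next to it. How high is the barrier in each member? Which of the new bonds answers to the change at the transition state, and what charge do the reacting carbons carry there?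

The barrier comes up for answer at the start. Here the level is ωB97M-V/def2-TZVP//B3LYP-D3(BJ)/def2-SVP in the gas phase, energies are told in electronic energy and a barrier is measured from the complex of the two partners, save where something else is named. For the two groups on C9, going from the (methoxycarbonyl)methyl member to the oxazol-2-yl member lowers the barrier in electronic energy above the complex of the two partners at ωB97M-V/def2-TZVP//B3LYP-D3(BJ)/def2-SVP in the gas phase by 1.3 kcal/mol, from 4.5 kcal/mol to 3.2 kcal/mol. The method behind the geometries has figures of its own: the calculation comes to a barrier of 3.7 kcal/mol in electronic energy above the complex of the two partners at B3LYP-D3(BJ)/def2-SVP in the gas phase for the (methoxycarbonyl)methyl member. For the other group it comes to a barrier of 2.6 kcal/mol in electronic energy above the complex of the two partners at B3LYP-D3(BJ)/def2-SVP in the gas phase for the oxazol-2-yl member.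

Now the two transition states, and the terms that describe them: the bond orders are of Wiberg's kind, in the IAO basis and the charges are IAO charges, at B3LYP-D3(BJ)/def2-SVP. Where do they stand on the path? The transition state is early in both members.

The bond that ends on the changed atom is the one to ask about next. How far has C8-C9 come in each member? The share of its change in bond order that C8-C9 has made at the transition state of the oxazol-2-yl member, 12%, is smaller than that at the transition state of the (methoxycarbonyl)methyl member, 19%.

And the other new bond, C7-C2, on the opposite side of the reacting chain? The two members are about the same in the share of its change in bond order that C7-C2 has made and the charge on C7, all at the transition state.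

How do the two new bonds stand to each other in the member with the ester group? At the transition state of the (methoxycarbonyl)methyl member, C8-C9 and C7-C2 are about equally far along.

Where does each step end? The reaction energy in electronic energy between the minima at the two ends of the path at ωB97M-V/def2-TZVP//B3LYP-D3(BJ)/def2-SVP in the gas phase for the (methoxycarbonyl)methyl member, -82.0 kcal/mol, is higher than that for the oxazol-2-yl member, -85.0 kcal/mol.

That leaves the charges on the carbons of the two new bonds at the transition states. For the methylene end of the partner, the charge on C8 at the transition state of the oxazol-2-yl member, -0.29 e, is more positive than that at the transition state of the (methoxycarbonyl)methyl member, -0.33 e. The atom that carries the changed group comes next, and the calculation has C9 with a charge of -0.11 e at the transition state of the oxazol-2-yl member beside C9 with a charge of -0.09 e at the transition state of the (methoxycarbonyl)methyl member. On the methyl-bearing carbon of the triple bond, the charge on C2 at the transition state of the (methoxycarbonyl)methyl member, -0.08 e, is more negative than that at the transition state of the oxazol-2-yl member, -0.03 e.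

Does the charge on C2 go along with the barrier here?

In this pair the lower barrier in electronic energy above the complex of the two partners at ωB97M-V/def2-TZVP//B3LYP-D3(BJ)/def2-SVP in the gas phase goes with the less negative charge on C2 at the transition state.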